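The ring in which the bonds change is made of five atoms, and the reaction as drawn labels them: `FC(F)(F)[C:4]#[N+:2][O-:8].c1csc([CH:3]=[O:9])c1>>FC(F)(F)[C:4]1=[N:2][O:8][C@@H:3](c2cccs2)[O:9]1`. As drawn, from left to right, this step is a 1,3-dipolar cycloaddition of a nitrile oxide to a carbonyl group. On the left stand two separate molecules. The nitrile oxide `[O-:8][N+:2]#[C:4]C(F)(F)F` supplies three ring atoms: C4 is triple-bonded to N2, and N2 is bonded to O8. N2 carries a formal plus charge and O8 a formal minus charge, while C4 also bears the trifluoromethyl group. The aldehyde `[O:9]=[CH:3]c1cccs1` supplies the other two ring atoms, C3 and O9, joined by a double bond. C3 bears one hydrogen and a thiophene ring, attached through the ring carbon next to sulfur. On the right stands one neutral molecule, `FC(F)(F)[C:4]1=[N:2][O:8][C@@H:3](c2cccs2)[O:9]1`, whose five-membered ring runs C4, N2, O8, C3, O9 and back to C4. Two bonds are new on this side: C4-O9 forms between the carbon of the nitrile oxide and the oxygen of the aldehyde, and O8-C3 forms between the oxygen of the nitrile oxide and the carbon of the aldehyde. O9-C3 drops to a single bond, and C4-N2, triple on the left, is drawn double on the right. The formal charges on N2 and O8 are gone from the drawing. C3 now has four different substituents, and the product is drawn with one configuration at that centre. The class is one in which two molecules become one; both reaction energies are differences between the separate, relaxed molecules of the two sides, product side less reactant side; energies, geometries and harmonic frequencies alike come from B3LYP-D3(BJ)/def2-SVP, gas phase; the free energies refer to 298.15 K and to ideal gases at 1 atm each; by the entropy term is meant minus the temperature times the step's change of entropy: plus where entropy falls, minus where it rises. The electronic reaction energy of this step, -27.7 kcal/mol, becomes -10.5 kcal/mol in free energy: the correction amounts to +17.2 kcal/mol. One molecule is left where two moved and turned freely, their lost motion now vibration: the entropy term alone comes to +14.8 kcal/mol; zero-point energy and thermal enthalpy make up the other +2.4 kcal/mol of the correction. Leaving the class aside and counting all 30,148 computed steps in which two molecules become one, none larger than 28 non-hydrogen atoms, the median correction is +18.1 kcal/mol, four in five from +16.0 kcal/mol to +19.8 kcal/mol; so the rule by the count of molecules reads, for a step of no known class: its electronic reaction energy plus 18.1 kcal/mol, with 2.1 kcal/mol as the margin. That count is mostly of cycloadditions, though, and a whole class of any kind can lie outside its margin, often at about 15 kcal/mol. Taken by itself, this class has 75 counted steps with a median correction of +17.4 kcal/mol, and +16.2 kcal/mol to +18.4 kcal/mol holds four in five; the step told here stands inside that range. For a further step of the class: add 17.4 kcal/mol to its electronic reaction energy to obtain the one in free energy; margin 1.2 kcal/mol (that range's widest reach from the median: at least four in five of the counted corrections are inside that margin); both margins are on the correction between the two kinds of energy, neither on the level's own error. The rule by the count of molecules, worked on this step, gives -9.6 kcal/mol where the calculation has -10.5 kcal/mol: 0.9 kcal/mol apart, inside that rule's margin of 2.1 kcal/mol. By the class's rule the estimate is -27.7 kcal/mol plus 17.4 kcal/mol, or -10.3 kcal/mol: a gap of 0.2 kcal/mol to the computed -10.5 kcal/mol, inside that rule's margin of 1.2 kcal/mol; on this step the class's rule is the closer of the two. With the geometries unchanged, a better level, ωB97M-V/def2-TZVP, gives this step an electronic reaction energy of -37.4 kcal/mol.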